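What does exchanging the fluoro group for the oxazol-2-yl group do to the barrier and the transition state of the reaction `CC[N+:3](=[CH2:2])[O-:6].FC[C:8]#[CH:9]>>CC[N:3]1[CH2:2][C:8](CF)=[CH:9][O:6]1`?

The single change lies in the alkyne partner: `[CH:9]#[C:8]CF` in the fluoro member, `[CH:9]#[C:8]Cc1ncco1` in the oxazol-2-yl member, while the other partner, `[CH2:2]=[N+:3]([O-:6])CC`, is common to both. Two bonds form in the drawn reaction, C2-C8 and O6-C9, and they close a five-membered ring of C2, N3, O6, C9 and C8. In the same step C2-N3 drops to a single bond and C8-C9 drops from a triple to a double bond. The varied group is bonded to the methylene carbon on C8. That methylene carbon stands between the group and C8, and the group itself sits on no atom that gains a bond.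

What does a change at this distance do to the barrier? How far has each of the two new bonds come at the transition state, how evenly do they form, and where does each member end?

Here the level is ωB97M-V/def2-TZVP//B3LYP-D3(BJ)/def2-SVP in the gas phase, energies are told in electronic energy and a barrier is measured from the complex of the two partners, save where something else is named. For the barrier, from the fluoro member to the oxazol-2-yl member the barrier in electronic energy above the complex of the two partners at ωB97M-V/def2-TZVP//B3LYP-D3(BJ)/def2-SVP in the gas phase goes up by 2.9 kcal/mol, from 16.5 kcal/mol to 19.4 kcal/mol.

Now the two transition states. Bond orders are Wiberg bond orders in the IAO basis, at B3LYP-D3(BJ)/def2-SVP. Along the path, the transition state is early in both members. C2-C8 is the bond to ask about then: it forms at C8, the alkyne carbon that carries the methylene carbon and, through it, the varied group. O6-C9 forms at the terminal alkyne carbon. How do these two bonds stand against each other in the fluoro member? C2-C8 and O6-C9 are about equally far along at the transition state of the fluoro member. With both members side by side, the two members are about the same in the mean share of their change in bond order that the two forming bonds have made, the share of its change in bond order that C2-C8 has made and the share of its change in bond order that O6-C9 has made, all at the transition state.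

How evenly do the bonds form in each member? The calculation gives a synchronicity of 0.97 at the transition state of the fluoro member and a synchronicity of 0.92 at the transition state of the oxazol-2-yl member.

Where does each path end, once the ring is closed? The reaction energy in electronic energy between the minima at the two ends of the path at ωB97M-V/def2-TZVP//B3LYP-D3(BJ)/def2-SVP in the gas phase for the fluoro member, -46.7 kcal/mol, is lower than that for the oxazol-2-yl member, -43.6 kcal/mol.

The geometry optimisations supply a second pair of barriers. One is a barrier of 13.6 kcal/mol in electronic energy above the complex of the two partners at B3LYP-D3(BJ)/def2-SVP in the gas phase for the fluoro member. The other is a barrier of 15.7 kcal/mol in electronic energy above the complex of the two partners at B3LYP-D3(BJ)/def2-SVP in the gas phase for the oxazol-2-yl member.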